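How high is the barrier of the step below, and by how much does that number differ from one level of theory to the next?

In `CC(=O)c1ccc(/[N:3]=[CH:1]/[C:5](C(F)(F)F)=[N+:8]=[N-:6])cc1>>CC(=O)c1ccc(-[n:3]2[cH:1][c:5](C(F)(F)F)[n:8][n:6]2)cc1`, N3-N6 is the one bond to be made. The drawing marks no bond as broken. N3 carries the benzene ring with the acetyl group and is drawn double to C1. C1 bears one hydrogen and is joined to C5, which holds the trifluoromethyl group and the diazo unit. In that unit N8 has the positive formal charge and the end atom N6 the negative one. The new bond ties this end atom to N3. The product `CC(=O)c1ccc(-n2cc(C(F)(F)F)nn2)cc1` has a five-membered ring of three nitrogens and two carbons. The step drawn here, read from left to right, is a ring closure of an alpha-diazoimine to a 1,2,3-triazole.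

What does the barrier come to at the level of the geometries, what is the reaction energy there, and how far do the values at the other levels lie from them? The saddle point and the minima on both sides were optimised at B3LYP-D3(BJ)/def2-SVP, and every other level is a single point on those geometries. The setting, unless another is named: electronic energy, B3LYP-D3(BJ)/def2-SVP, the gas phase, with a barrier measured from the minimum at the reactant end of the path. For the closure of the ring, the calculation arrives at a barrier that comes to 6.0 kcal/mol above the minimum at the reactant end of the path, in electronic energy at B3LYP-D3(BJ)/def2-SVP in the gas phase. Reactant and product are separated by a -19.2 kcal/mol reaction energy between the minima at the two ends of the path, in electronic energy at B3LYP-D3(BJ)/def2-SVP in the gas phase.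

Take the same functional with the dispersion term left out. This single point yields a barrier that comes to 6.5 kcal/mol above the minimum at the reactant end of the path, in electronic energy at B3LYP/def2-SVP//B3LYP-D3(BJ)/def2-SVP in the gas phase. Beside it stands a -18.3 kcal/mol reaction energy between the minima at the two ends of the path, in electronic energy at B3LYP/def2-SVP//B3LYP-D3(BJ)/def2-SVP in the gas phase. At B3LYP-D3(BJ)/def2-SVP, in electronic energy, the D3(BJ) dispersion term moves the barrier, counted from the minimum at the reactant end of the path, by 0.5 kcal/mol: the two values count as about the same.

Now the functional stays and the basis set changes. The ring closure here has a barrier that comes to 7.1 kcal/mol above the minimum at the reactant end of the path, in electronic energy at B3LYP-D3(BJ)/def2-TZVP//B3LYP-D3(BJ)/def2-SVP in the gas phase. The two ends of the path are separated by a -16.9 kcal/mol reaction energy between the minima at the two ends of the path, in electronic energy at B3LYP-D3(BJ)/def2-TZVP//B3LYP-D3(BJ)/def2-SVP in the gas phase. Set against B3LYP-D3(BJ)/def2-SVP, B3LYP-D3(BJ)/def2-TZVP//B3LYP-D3(BJ)/def2-SVP raises the barrier, counted from the minimum at the reactant end of the path, by 1.1 kcal/mol; both barriers are in electronic energy in the gas phase.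

What of a different functional on the original basis set? The computed path has a barrier that comes to 6.4 kcal/mol above the minimum at the reactant end of the path, in electronic energy at PBE0-D3(BJ)/def2-SVP//B3LYP-D3(BJ)/def2-SVP in the gas phase. Its two ends are separated by a -24.7 kcal/mol reaction energy between the minima at the two ends of the path, in electronic energy at PBE0-D3(BJ)/def2-SVP//B3LYP-D3(BJ)/def2-SVP in the gas phase. Set against B3LYP-D3(BJ)/def2-SVP, PBE0-D3(BJ)/def2-SVP//B3LYP-D3(BJ)/def2-SVP moves the barrier, counted from the minimum at the reactant end of the path, by 0.4 kcal/mol: the two values count as about the same; both barriers are in electronic energy in the gas phase.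

Two single points remain, and the next is M06-2X/def2-TZVP. Here the saddle point stands at a barrier that comes to 10.5 kcal/mol above the minimum at the reactant end of the path, in electronic energy at M06-2X/def2-TZVP//B3LYP-D3(BJ)/def2-SVP in the gas phase. The product lies at the end of a -21.6 kcal/mol reaction energy between the minima at the two ends of the path, in electronic energy at M06-2X/def2-TZVP//B3LYP-D3(BJ)/def2-SVP in the gas phase. Set against B3LYP-D3(BJ)/def2-SVP, M06-2X/def2-TZVP//B3LYP-D3(BJ)/def2-SVP raises the barrier, counted from the minimum at the reactant end of the path, by 4.5 kcal/mol; both barriers are in electronic energy in the gas phase.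

The remaining one is ωB97X-D/6-311+G(d,p). For the saddle point this single point yields a barrier that comes to 8.3 kcal/mol above the minimum at the reactant end of the path, in electronic energy at ωB97X-D/6-311+G(d,p)//B3LYP-D3(BJ)/def2-SVP in the gas phase. Reactant and product here have a -22.8 kcal/mol reaction energy between the minima at the two ends of the path, in electronic energy at ωB97X-D/6-311+G(d,p)//B3LYP-D3(BJ)/def2-SVP in the gas phase between them. Set against B3LYP-D3(BJ)/def2-SVP, ωB97X-D/6-311+G(d,p)//B3LYP-D3(BJ)/def2-SVP raises the barrier, counted from the minimum at the reactant end of the path, by 2.3 kcal/mol; both barriers are in electronic energy in the gas phase.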